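What has to happen in `Cl[C:10]1=[CH:3][CH2:11][CH2:6][CH:5]=[CH:1]1.C[C:7]#[C:12]C>>Cl[c:10]1[cH:3][cH:11][cH:6][cH:5][cH:1]1.C/[CH:7]=[CH:12]\C`, and how high is the barrier of that step?

The bonds to be made are H11-C7 and H6-C12, and the bonds to be broken are H11-C11 and C6-H6. The step drawn here, read from left to right, is a transfer of two hydrogens from a cyclohexadiene to an alkyne, drawn as one step. The cyclohexadiene, `Cl[C:10]1=[CH:3][CH2:11][CH2:6][CH:5]=[CH:1]1`, is a six-membered carbon ring. Its two double bonds, C10-C3 and C5-C1, are joined through the single bond C1-C10, and chlorine sits on C10. The atoms C11 and C6 are the two methylene carbons of the ring, bonded to each other; C11 carries H11 and is bonded to C3, and C6 carries H6 and is bonded to C5. The alkyne, `C[C:7]#[C:12]C`, has its triple bond between C7 and C12, and each of these two carbons bears one methyl group. In the ring, C11-C6, C11-C3, C6-C5 and C1-C10 gain double-bond character, and C10-C3 and C5-C1 lose double-bond character. New on the product side is a benzene ring, `Cl[c:10]1[cH:3][cH:11][cH:6][cH:5][cH:1]1`, in which C11 and C6 each bear one hydrogen. Also new is the alkene, `C/[CH:7]=[CH:12]\C`: C7-C12 drops to a double bond, C7 bears the former H11 and C12 bears the former H6, with the two methyl groups drawn cis.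

In this class two molecules meet at the saddle point; its barriers here are measured from the separated molecules, at B3LYP-D3(BJ)/def2-SVP, on that level's own geometries and harmonic frequencies, each gas ideal at 1 atm, 298.15 K. To reach a free energy of activation the electronic barrier is corrected for zero-point energy, for thermal enthalpy and, through minus the temperature times its change, for entropy. This step's barrier is 25.9 kcal/mol in electronic energy and 35.3 kcal/mol in free energy: a correction of +9.4 kcal/mol. The entropy term alone comes to +12.8 kcal/mol: at the saddle point two molecules move as one unit, and free motion has turned into vibration. Four in five of 46 counted steps of the class show a correction from +7.1 kcal/mol to +9.1 kcal/mol, median +7.6 kcal/mol; this step's correction lies over that range. Add 7.6 kcal/mol to a further step's electronic barrier to estimate its barrier in free energy; of the class's counted steps at least four in five lay within the margin, 1.5 kcal/mol. The rule's answer for this step is 33.5 kcal/mol, the calculated barrier 35.3 kcal/mol; they part by 1.8 kcal/mol: outside the margin. B3LYP-D3(BJ)/def2-SVP puts this step's electronic barrier too low: on the same geometries ωB97M-V/def2-TZVP gives 36.8 kcal/mol.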